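The reaction as drawn is `Cl[C:3]([CH:2]=[CH2:1])=[CH2:5].Fc1cc(F)cc(C[CH:8]=[O:4])c1>>Fc1cc(F)cc(C[C@H:8]2[CH2:5][C:3](Cl)=[CH:2][CH2:1][O:4]2)c1`. Chlorine sits on C3, the inner diene carbon bonded to C2 and C5, so both diene ends, C1 and C5, are plain methylene ends. On the other side, O4 is doubly bonded to C8, and C8 carries one hydrogen and a benzyl group whose ring holds two fluorine atoms. A methylene separates that ring from C8.

The step drawn here, read from left to right, is a hetero-Diels-Alder reaction of a diene with a heterodienophile.

C5-C8 forms and C1-O4 forms, closing a six-membered ring of O4, C1, C2, C3, C5 and C8. C8-O4 drops to a single bond, C5-C3 and C2-C1 each drop to a single bond, and C3-C2 rises to a double bond. Chlorine stays on C3 in the product.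

The forecaster reasoned that the aldehyde was an ordinary dienophile because no catalyst was present. The forecaster judged the diene to be close to electron-neutral because the chlorine would pull only mildly by induction. The forecaster expected the diene to pay as well for adopting its reactive shape. For the energy of the whole step, two pi bonds would be traded for two new single bonds. The forecaster reasoned that the strong carbonyl pi bond would leave less energy released than in an all-carbon cycloaddition.

What follows is electronic energy at ωB97M-V/def2-TZVP on geometries from B3LYP-D3(BJ)/def2-SVP in the gas phase, with each barrier counted from the separated molecules, wherever nothing else is named. The saddle point is the endo one, and its reacting atoms form a ring of six. For this structure the calculation arrives at a 23.8 kcal/mol barrier in electronic energy above the separated molecules at ωB97M-V/def2-TZVP//B3LYP-D3(BJ)/def2-SVP in the gas phase. The blind forecast of 30.0 kcal/mol for the barrier in electronic energy above the separated molecules at ωB97M-V/def2-TZVP//B3LYP-D3(BJ)/def2-SVP in the gas phase was 6.2 kcal/mol too high.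

The same saddle point carries other kinds of energy. The first step away from the bare value brings a 26.0 kcal/mol barrier in electronic energy with zero-point energy above the separated molecules at ωB97M-V/def2-TZVP//B3LYP-D3(BJ)/def2-SVP in the gas phase. The enthalpy of activation is the difference in enthalpy between the saddle point and the separated molecules, each taken as electronic energy plus zero-point energy, thermal energy and the pressure-volume term. On this footing the step has a 25.0 kcal/mol barrier in enthalpy above the separated molecules at ωB97M-V/def2-TZVP//B3LYP-D3(BJ)/def2-SVP in the gas phase. Free energy then yields a 39.9 kcal/mol barrier in free energy (harmonic, 1 atm) above the separated molecules at ωB97M-V/def2-TZVP//B3LYP-D3(BJ)/def2-SVP in the gas phase. The treatment of the low modes leads to a 40.7 kcal/mol barrier in free energy (low modes after Grimme, 1 atm) above the separated molecules at ωB97M-V/def2-TZVP//B3LYP-D3(BJ)/def2-SVP in the gas phase. The other standard state yields a 38.0 kcal/mol barrier in free energy (harmonic, 1 M) above the separated molecules at ωB97M-V/def2-TZVP//B3LYP-D3(BJ)/def2-SVP in the gas phase and a 38.8 kcal/mol barrier in free energy (low modes after Grimme, 1 M) above the separated molecules at ωB97M-V/def2-TZVP//B3LYP-D3(BJ)/def2-SVP in the gas phase.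

The geometries can also stay fixed while the level changes. The barrier in electronic energy above the separated molecules in the gas phase, always with the saddle point and the minima on both sides as optimised at B3LYP-D3(BJ)/def2-SVP, comes to 16.7 kcal/mol at B3LYP-D3(BJ)/def2-SVP, 27.9 kcal/mol at B3LYP/6-31G(d), 21.4 kcal/mol at B3LYP-D3(BJ)/def2-TZVP, 15.1 kcal/mol at PBE0-D3(BJ)/def2-SVP and 23.8 kcal/mol at ωB97M-V/def2-TZVP. Set against the level of the geometry, going from B3LYP-D3(BJ)/def2-SVP to B3LYP/6-31G(d)//B3LYP-D3(BJ)/def2-SVP, in electronic energy in the gas phase, raises the barrier, counted from the separated molecules, by 11.2 kcal/mol. In the same comparison, going from B3LYP-D3(BJ)/def2-SVP to B3LYP-D3(BJ)/def2-TZVP//B3LYP-D3(BJ)/def2-SVP, in electronic energy in the gas phase, raises the barrier, counted from the separated molecules, by 4.7 kcal/mol. Finally, going from B3LYP-D3(BJ)/def2-SVP to PBE0-D3(BJ)/def2-SVP//B3LYP-D3(BJ)/def2-SVP, in electronic energy in the gas phase, lowers the barrier, counted from the separated molecules, by 1.6 kcal/mol.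

The step ends in the dihydropyran ring. The path has a reaction energy that comes to -20.4 kcal/mol in electronic energy between the minima at the two ends of the path at B3LYP-D3(BJ)/def2-SVP in the gas phase. It also has a reaction energy that comes to -22.3 kcal/mol in electronic energy between the minima at the two ends of the path at ωB97M-V/def2-TZVP//B3LYP-D3(BJ)/def2-SVP in the gas phase. The step shows a reaction energy that comes to -30.5 kcal/mol in electronic energy between the separate, relaxed molecules of the two sides at ωB97M-V/def2-TZVP//B3LYP-D3(BJ)/def2-SVP in the gas phase. The blind forecast of -19.0 kcal/mol for the reaction energy in electronic energy between the separate, relaxed molecules of the two sides at ωB97M-V/def2-TZVP//B3LYP-D3(BJ)/def2-SVP in the gas phase was 11.5 kcal/mol too high.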